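The forecaster could see the structures, the bonds that change, the level and the medium. It could not see a single number of the calculation. I begin where it began, with the drawing.

The step drawn here, read from left to right, is a 1,3-dipolar cycloaddition of an azomethine ylide to an alkene.

I name the two molecules next. Partner A is `[CH2-:6]/[N+:7](C)=[CH:1]\C(C)=O`, which bears C1, C6 and N7, and partner B is `[CH2:5]=[CH:3]C(F)(F)F`, which bears C3 and C5.

I read partner A atom by atom. N7 stands in the middle and bears a methyl group. It carries the formal positive charge. C1 is joined to N7 and carries the acetyl group. C6 is a bare methylene end on the other side of N7, and it carries the formal negative charge as drawn. Partner B is short. C3 carries the trifluoromethyl group and is double-bonded to C5, a terminal methylene.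

Two bonds must form: C1-C5 and C6-C3. So C1 meets the open end of the alkene, and C6 meets the carbon with the trifluoromethyl group. C5-C3 drops to a single bond, and so does C1-N7. The drawn product is a five-membered ring. The transition state I follow is exo, with the acetyl carbonyl group s-cis to the C1-N7 double bond.

Now the forecast, step by step. The forecaster reasoned that the trifluoromethyl group would polarise the alkene and make C5 the electrophilic end. It expected nothing to block the approach of C1 to C5. It thought that the same group would stand in the way of C6 at C3. The forecaster concluded that C1-C5 would be the shorter contact at the transition state and that C6-C3 would be the longer one. It guessed a length for each.

Then the height. The forecaster judged that the alkene would lack strong activation by conjugation. It reasoned that partner A would give up delocalization on bending toward the ring. Both points should count toward the barrier, and the forecaster guessed a figure from them.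

Then the position of the transition state. The forecaster pictured both forming bonds as still long at that point. It pictured a ring still open. It concluded that the transition state would be early.

I leave the forecast there and turn to the calculation. Does the path stop anywhere on the way? The path runs in one stage.

Next I need a height. Energies are given in free energy (low modes after Grimme, 1 M) at ωB97M-V/def2-TZVP//B3LYP-D3(BJ)/def2-SVP in the gas phase, unless something else is named, and a barrier is counted from the complex of the two partners. For this step the calculation gives a barrier of 7.4 kcal/mol in free energy (low modes after Grimme, 1 M) above the complex of the two partners at ωB97M-V/def2-TZVP//B3LYP-D3(BJ)/def2-SVP in the gas phase. The blind forecast of 18.0 kcal/mol for the barrier in free energy (low modes after Grimme, 1 M) above the complex of the two partners at ωB97M-V/def2-TZVP//B3LYP-D3(BJ)/def2-SVP in the gas phase lies 10.6 kcal/mol over the calculated value. The step as a whole comes with a reaction energy in free energy (low modes after Grimme, 1 M) between the minima at the two ends of the path at ωB97M-V/def2-TZVP//B3LYP-D3(BJ)/def2-SVP in the gas phase that comes to -46.2 kcal/mol.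

What does the saddle point spend on its two partners? The first bill is an electronic distortion energy of partner A of 9.0 kcal/mol at B3LYP-D3(BJ)/def2-SVP in the gas phase. The second bill is an electronic distortion energy of partner B of 6.6 kcal/mol at B3LYP-D3(BJ)/def2-SVP in the gas phase. Against these two bills stands an electronic interaction energy of -17.8 kcal/mol between the two distorted partners at the transition state at B3LYP-D3(BJ)/def2-SVP in the gas phase.

Now the geometry of the saddle point. I start with the bond at the carbon bearing the acetyl group. The optimised structure has C1-C5 measuring 2.45 Å at the transition state. The forecast of 2.22 Å for C1-C5 is 0.23 Å shorter than the calculated value.

I move to the bond at the carbon bearing the trifluoromethyl group. The same structure has C6-C3 measuring 2.35 Å. The forecast of 2.45 Å for C6-C3 is 0.10 Å longer than the calculated value and counts as a hit. C1-C5 at the transition state, 2.45 Å, is longer than C6-C3, 2.35 Å. The forecast that C1-C5 would be the shorter contact does not hold. Then I read C1-C5 measuring 1.57 Å at the product end of the path and C6-C3 measuring 1.56 Å.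

Lengths alone are one measure, and I want another. The bond orders are of Wiberg's kind, in the IAO basis and the charges are IAO charges, at B3LYP-D3(BJ)/def2-SVP. Between the partners I read a bond order of 0.26 for C1-C5 at the transition state and a bond order of 0.28 for C6-C3. Inside the partners I read a bond order of 1.60 for C5-C3 and a bond order of 1.39 for C6-N7.

The orbitals come next. The gap from the HOMO of partner B to the LUMO of partner A at B3LYP-D3(BJ)/def2-SVP, 7.1 eV, is larger than the gap from the HOMO of partner A to the LUMO of partner B at B3LYP-D3(BJ)/def2-SVP, 4.3 eV. I check the charge on each partner. Partner A has given up 0.14 e of charge at the transition state, and partner B has taken up 0.14 e of charge at the transition state.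

One question remains, the distance covered in bond order. C1-C5 has covered 24% of the way to its product bond order at the transition state, and C6-C3 has covered 27% of the way to its product bond order. On average the two forming bonds stand at 26% of their change in bond order. The blind forecast that the transition state would be early holds: this is an early transition state.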